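The bonds to be made and broken in `Brc1ccc([C:2]2=[CH:4][C@H:6]([SiH3:5])[CH:9]=[CH:8]2)cc1>>Brc1ccc([C:2]2=[CH:8][C@@H:9]([SiH3:5])[CH:6]=[CH:4]2)cc1` are these: Si5-C9 forms and Si5-C6 breaks. C6 and C9 are neighbours in a five-membered ring, and the bromophenyl group stays on C2. Within the ring, C6-C4 rises to a double bond and C8-C2 rises to a double bond. C9-C8 drops to a single bond and C2-C4 drops to a single bond. Drawn plain, the two sides differ only in the handedness at the carbon that bears the silyl group.

The step drawn here, read from left to right, is a [1,5]-sigmatropic shift of a silyl group around a cyclopentadiene ring.

Where do the structures of this shift come from? The saddle point and the minima on both sides were optimised at B3LYP-D3(BJ)/def2-SVP in gas phase, and every other level named here is a single point on those geometries. That leaves three questions. How high is the barrier at the level of the geometry, what does each other level give, and how far does each stand from the first value?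

The first question comes first. What follows is electronic energy at B3LYP-D3(BJ)/def2-SVP in the gas phase wherever nothing else is named, with each barrier counted from the reactant at its lowest located minimum. For the silyl group passing from C6 to C9, the calculation finds a 14.3 kcal/mol barrier in electronic energy above the reactant at its lowest located minimum at B3LYP-D3(BJ)/def2-SVP in the gas phase.

What do the other levels give? The first single point yields a 14.4 kcal/mol barrier in electronic energy above the reactant at its lowest located minimum at B3LYP-D3(BJ)/6-31G(d)//B3LYP-D3(BJ)/def2-SVP in the gas phase. The next pair of levels differs in basis set alone, and its first member gives a 14.2 kcal/mol barrier in electronic energy above the reactant at its lowest located minimum at ωB97X-D/def2-SVP//B3LYP-D3(BJ)/def2-SVP in the gas phase. Its second member gives a 13.8 kcal/mol barrier in electronic energy above the reactant at its lowest located minimum at ωB97X-D/def2-TZVP//B3LYP-D3(BJ)/def2-SVP in the gas phase. Two further levels close the series, each with a functional of its own. One of them returns an 11.7 kcal/mol barrier in electronic energy above the reactant at its lowest located minimum at M06-2X/def2-TZVP//B3LYP-D3(BJ)/def2-SVP in the gas phase, and the other returns a 12.8 kcal/mol barrier in electronic energy above the reactant at its lowest located minimum at ωB97M-V/def2-TZVP//B3LYP-D3(BJ)/def2-SVP in the gas phase.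

What separates the two sides in energy? At the level of the geometry the calculation has a reaction energy of 0.0 kcal/mol in electronic energy between the separate, relaxed molecules of the two sides at B3LYP-D3(BJ)/def2-SVP in the gas phase. The first single point has a reaction energy of 0.0 kcal/mol in electronic energy between the separate, relaxed molecules of the two sides at B3LYP-D3(BJ)/6-31G(d)//B3LYP-D3(BJ)/def2-SVP in the gas phase. The pair that differs in basis set has a reaction energy of 0.0 kcal/mol in electronic energy between the separate, relaxed molecules of the two sides at ωB97X-D/def2-SVP//B3LYP-D3(BJ)/def2-SVP in the gas phase and a reaction energy of 0.0 kcal/mol in electronic energy between the separate, relaxed molecules of the two sides at ωB97X-D/def2-TZVP//B3LYP-D3(BJ)/def2-SVP in the gas phase. The two closing levels have a reaction energy of 0.0 kcal/mol in electronic energy between the separate, relaxed molecules of the two sides at M06-2X/def2-TZVP//B3LYP-D3(BJ)/def2-SVP in the gas phase and a reaction energy of 0.0 kcal/mol in electronic energy between the separate, relaxed molecules of the two sides at ωB97M-V/def2-TZVP//B3LYP-D3(BJ)/def2-SVP in the gas phase.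

How far does each barrier stand from the one at the level of the geometry? Taking the levels in the same order, set against B3LYP-D3(BJ)/def2-SVP, B3LYP-D3(BJ)/6-31G(d)//B3LYP-D3(BJ)/def2-SVP moves the barrier, counted from the reactant at its lowest located minimum, by 0.0 kcal/mol, which counts as about the same, both in electronic energy in the gas phase. For the pair, set against B3LYP-D3(BJ)/def2-SVP, ωB97X-D/def2-SVP//B3LYP-D3(BJ)/def2-SVP moves the barrier, counted from the reactant at its lowest located minimum, by 0.1 kcal/mol, which counts as about the same, both in electronic energy in the gas phase. Its second member comes next: set against B3LYP-D3(BJ)/def2-SVP, ωB97X-D/def2-TZVP//B3LYP-D3(BJ)/def2-SVP moves the barrier, counted from the reactant at its lowest located minimum, by 0.6 kcal/mol, which counts as about the same, both in electronic energy in the gas phase. Of the closing two, set against B3LYP-D3(BJ)/def2-SVP, M06-2X/def2-TZVP//B3LYP-D3(BJ)/def2-SVP lowers the barrier, counted from the reactant at its lowest located minimum, by 2.6 kcal/mol, both in electronic energy in the gas phase. The series ends here: set against B3LYP-D3(BJ)/def2-SVP, ωB97M-V/def2-TZVP//B3LYP-D3(BJ)/def2-SVP lowers the barrier, counted from the reactant at its lowest located minimum, by 1.5 kcal/mol, both in electronic energy in the gas phase.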